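In `C[C:3](C)=[S+:5][O-:4].Fc1ccc([C:7]#[CH:8])cc1>>C[C:3]1(C)[S:5][O:4][CH:8]=[C:7]1c1ccc(F)cc1`, two methyl groups sit on C3, a fluorophenyl ring sits on C7, and C8 carries a hydrogen. As drawn, S5 bears a formal positive charge and O4 a formal negative one, with S5 joined to C3 by a double bond. The step drawn here, read from left to right, is a 1,3-dipolar cycloaddition of a sulfine (a thiocarbonyl oxide) to an alkyne. Partner A is `C[C:3](C)=[S+:5][O-:4]`, which bears C3, O4 and S5, and partner B is `[CH:8]#[C:7]c1ccc(F)cc1`, which bears C7 and C8.

The drawn product holds a ring of five atoms. Two bonds have to form: C3-C7 and O4-C8. In the same step, C3-S5 drops to a single bond, and the triple bond C7-C8 becomes a double bond. C8 keeps its hydrogen, and the link between S5 and O4 remains in the ring. This leaves several questions open. How long are the two forming bonds at the saddle point, and how far has each come? Which partner gives up electrons on the way there? How high does the saddle point lie, and where does the step end?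

The optimised saddle point, which has a single imaginary frequency of 466i cm-1, shows 2.46 Å for C3-C7 and 1.91 Å for O4-C8 at the transition state. The charges are IAO charges and the bond orders are of Wiberg's kind, in the IAO basis, at B3LYP-D3(BJ)/def2-SVP. The bond order of C3-C7 at the transition state, 0.25, is smaller than that of O4-C8, 0.43. In terms of progress, C3-C7 has made 25% of its change in bond order at the transition state, and O4-C8 has made 39% of its change in bond order. Among the bonds present in the two partners, the saddle point has C3-S5 with a bond order of 1.33 and C7-C8 with a bond order of 2.39. On average the two forming bonds stand at 32% of their change in bond order, and the transition state is early. Over the whole path, along the path the bonds change in one stage.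

On the question of electrons, partner A has given up 0.04 e of charge at the transition state, and partner B has taken up 0.04 e of charge at the transition state.

The height of the saddle point comes next. Energies are given in electronic energy at ωB97M-V/def2-TZVP//B3LYP-D3(BJ)/def2-SVP in the gas phase and a barrier is counted from the separated molecules, unless something else is named. For this step the calculation gives a barrier of 24.1 kcal/mol above the separated molecules, in electronic energy at ωB97M-V/def2-TZVP//B3LYP-D3(BJ)/def2-SVP in the gas phase. The computed balance for the step as a whole is a -45.2 kcal/mol reaction energy between the separate, relaxed molecules of the two sides, in electronic energy at ωB97M-V/def2-TZVP//B3LYP-D3(BJ)/def2-SVP in the gas phase.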